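The reaction as drawn, `C[SiH:3](C)[O:9]/[CH:8]=[CH:4]\[C:7](c1ccc(C#N)cc1)=[O:6]>>C[SiH:3](C)[O:6]/[C:7](c1ccc(C#N)cc1)=[CH:4]\[CH:8]=[O:9]`, puts a dimethylsilyl group on O9 and a para-cyanophenyl ring on C7, the carbon that carries the carbonyl oxygen O6. As drawn, from left to right, this step is a 1,5-shift of a silyl group between the two oxygens of a silyl enol ether of a 1,3-dicarbonyl compound. In the reactant, Si3 bears two methyl groups and one hydrogen, and its fourth bond runs to O9. O9 is the enol oxygen on C8; C8 carries one hydrogen and is double-bonded to C4, which carries one hydrogen as well. C4 is singly bonded to C7, the carbonyl carbon of an aryl ketone. The aryl group on C7 is a six-membered benzene ring with the cyano group para to C7, and neither this ring nor the methyl groups on Si3 have a bond that changes as drawn. Across the C8-C4 double bond, O9 and C7 are drawn cis, so the chain Si3, O9, C8, C4, C7, O6 links the two oxygens through three carbons. In this one step the O6-Si3 bond forms and the O9-Si3 bond breaks. The O6-C7 bond drops to a single bond, and C7-C4 rises to a double bond. C4-C8 drops to a single bond, and C8-O9 rises to a double bond. What is new in the product, `C[SiH:3](C)[O:6]/[C:7](=[CH:4]\[CH:8]=[O:9])c1ccc(C#N)cc1`, is an aldehyde at C8 and a silyl enol ether oxygen O6 on the aryl-bearing carbon C7, with O6 and C8 drawn cis across the C7-C4 double bond. The geometries come from B3LYP-D3(BJ)/def2-SVP; the barriers, electronic energies in the gas phase, count from the reactant at its lowest located minimum. The barrier of this step: 8.7 kcal/mol at B3LYP/def2-SVP; 7.9 kcal/mol at B3LYP-D3(BJ)/def2-SVP; the move, -0.8 kcal/mol. Among the 96 steps of its class computed alike the median move is -0.3 kcal/mol; between -0.8 kcal/mol and +0.4 kcal/mol lie eight of ten: this step lies at the lower edge of that span. A small median move, -0.3 kcal/mol: what counts on a next step of this class computed alike is the allowance, 0.7 kcal/mol around the barrier at B3LYP/def2-SVP with the median added: it held in eight of ten or more of these steps. On this step itself 8.7 kcal/mol with the median added gives 8.4 kcal/mol, 0.5 kcal/mol from the 7.9 kcal/mol at B3LYP-D3(BJ)/def2-SVP: within that allowance; with nothing added the two barriers lie 0.8 kcal/mol apart; this step is itself among the 96 steps counted.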